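The question is which bonds the step `ClC(Cl)(Cl)[C:4](=[NH:3])[O:9][CH2:8]/[CH:5]=[CH:1]/c1ccccc1>>ClC(Cl)(Cl)[C:4]([NH:3][C@H:1](c1ccccc1)[CH:5]=[CH2:8])=[O:9]` makes and breaks, what sits at the reacting atoms, and what barrier the calculation finds for it.

As drawn, from left to right, this step is a [3,3]-sigmatropic rearrangement of an allylic imidate to an amide (the Overman type).

N3-C1 has to be made and O9-C8 has to be broken. The reactant `[NH:3]=[C:4]([O:9][CH2:8]/[CH:5]=[CH:1]/c1ccccc1)C(Cl)(Cl)Cl` holds the reacting atoms in one open chain: N3, C4, O9, C8, C5, C1. N3 is an imine nitrogen and carries one hydrogen. C4 is doubly bonded to N3 and singly bonded to O9, and it bears the trichloromethyl group. O9 links C4 to C8, a methylene carbon. C8 is bonded to C5, and C5 is doubly bonded to C1, with a trans double bond as drawn. C5 carries one hydrogen; C1 carries one hydrogen and the phenyl ring. N3 and C1, the two ends of this chain, are the atoms that become bonded. The trichloromethyl group stays on C4 and the phenyl ring stays on C1.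

Four further bonds change their order in the same step. C4-O9 rises to a double bond, and N3-C4 drops to a single bond. C8-C5 rises to a double bond, and C5-C1 drops to a single bond. At the transition state the reacting atoms form a ring of six atoms, a chair.

The product `[CH2:8]=[CH:5][C@H:1]([NH:3][C:4](=[O:9])C(Cl)(Cl)Cl)c1ccccc1` has a new amide group, with C4 as its carbonyl carbon and N3 bearing one hydrogen. C1 is a new stereocentre, drawn as one configuration: it bears N3, the phenyl ring, one hydrogen and a vinyl group, whose methylene end is C8.

Gas phase, electronic energies, barriers from the reactant at its lowest located minimum; the geometries come from B3LYP-D3(BJ)/def2-SVP.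

-2.0 kcal/mol: by so much this step's barrier moves from B3LYP-D3(BJ)/def2-SVP, 29.0 kcal/mol, to B3LYP-D3(BJ)/def2-TZVP, 27.0 kcal/mol.

Among the 85 steps of its class computed alike the median move is -1.3 kcal/mol; between -2.3 kcal/mol and -0.1 kcal/mol lie eight of ten: this step lies inside that span.

The barrier at B3LYP-D3(BJ)/def2-SVP with the class's median added came within 1.2 kcal/mol of the barrier at B3LYP-D3(BJ)/def2-TZVP in eight of ten or more of these steps: allow for as much on a next step of the class.

For this step the sum is 27.7 kcal/mol and the barrier at B3LYP-D3(BJ)/def2-TZVP 27.0 kcal/mol: 0.7 kcal/mol apart, within the allowance; taken as it is, the barrier at B3LYP-D3(BJ)/def2-SVP misses that at B3LYP-D3(BJ)/def2-TZVP by 2.0 kcal/mol; this step is one of the 85 steps counted. With the geometries unchanged, a better level, ωB97M-V/def2-TZVP, gives this step a barrier of 34.6 kcal/mol.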